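`N#C[c:2]1[cH:6][cH:1]o[cH:5]1.C/[CH:8]=[CH:7]/[N+](=O)[O-]`

Two new bonds have to be made here: C1-C8 forms and C5-C7 forms. No bond is broken outright; the rest is a reshuffling of double bonds.

The first partner is the furan `N#C[c:2]1[cH:6][cH:1]o[cH:5]1`. It is a five-membered ring with one oxygen, and C1 and C5 are the two carbons next to that oxygen. C2 carries the cyano group, and C6 sits between C2 and C1. The second partner is the nitroalkene `C/[CH:8]=[CH:7]/[N+](=O)[O-]`, where C8 bears the methyl group and C7 bears the nitro group. Joining the ends gives `C[C@H:8]1[C@@H:1]2O[C@@H:5]([C:2](C#N)=[CH:6]2)[C@@H:7]1[N+](=O)[O-]`. In that product the oxygen bridges C1 and C5. C1-C6 drops to a single bond, C2-C5 drops to a single bond, and C8-C7 drops to a single bond, while C6-C2 rises to a double bond, still carrying the cyano group on C2. The nitro-bearing carbon ends up attached to C5, the ring carbon beside the cyano-bearing C2.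

At the saddle point the reacting atoms C1, C6, C2, C5, C7 and C8 form a ring of six atoms, and the approach located is the exo one. The geometries, the saddle point's and those of the minima on both sides, were optimised at B3LYP-D3(BJ)/def2-SVP; every other level is an energy evaluation on those structures.

What I want to know as somebody who reads barriers in papers is plain. How high is the barrier at the geometry's own level? What does each of the other levels make of it? How does the reaction energy come out at each?

A word on conventions before any energy: what follows is electronic energy at B3LYP-D3(BJ)/def2-SVP in the gas phase wherever nothing else is named, with each barrier counted from the separated molecules. For the geometry's own level the result is an 18.4 kcal/mol barrier in electronic energy above the separated molecules at B3LYP-D3(BJ)/def2-SVP in the gas phase. Next in the list stands a 26.8 kcal/mol barrier in electronic energy above the separated molecules at B3LYP/6-31G(d)//B3LYP-D3(BJ)/def2-SVP in the gas phase. Then comes a 22.6 kcal/mol barrier in electronic energy above the separated molecules at B3LYP-D3(BJ)/def2-TZVP//B3LYP-D3(BJ)/def2-SVP in the gas phase. The fourth level yields a 22.1 kcal/mol barrier in electronic energy above the separated molecules at M06-2X/def2-TZVP//B3LYP-D3(BJ)/def2-SVP in the gas phase.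

Now the reaction energies, in the same order. The calculation finds a -8.9 kcal/mol reaction energy in electronic energy between the separate, relaxed molecules of the two sides at B3LYP-D3(BJ)/def2-SVP in the gas phase. The second entry is a -1.7 kcal/mol reaction energy in electronic energy between the separate, relaxed molecules of the two sides at B3LYP/6-31G(d)//B3LYP-D3(BJ)/def2-SVP in the gas phase. After that there is a -3.5 kcal/mol reaction energy in electronic energy between the separate, relaxed molecules of the two sides at B3LYP-D3(BJ)/def2-TZVP//B3LYP-D3(BJ)/def2-SVP in the gas phase. The series closes with a -8.9 kcal/mol reaction energy in electronic energy between the separate, relaxed molecules of the two sides at M06-2X/def2-TZVP//B3LYP-D3(BJ)/def2-SVP in the gas phase.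

That leaves the shifts in the barrier. Set against B3LYP-D3(BJ)/def2-SVP, B3LYP/6-31G(d)//B3LYP-D3(BJ)/def2-SVP raises the barrier, counted from the separated molecules, by 8.4 kcal/mol, both in electronic energy in the gas phase. Set against B3LYP-D3(BJ)/def2-SVP, B3LYP-D3(BJ)/def2-TZVP//B3LYP-D3(BJ)/def2-SVP raises the barrier, counted from the separated molecules, by 4.2 kcal/mol, both in electronic energy in the gas phase. Set against B3LYP-D3(BJ)/def2-SVP, M06-2X/def2-TZVP//B3LYP-D3(BJ)/def2-SVP raises the barrier, counted from the separated molecules, by 3.7 kcal/mol, both in electronic energy in the gas phase.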